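Bonds to settle in `N#Cc1cccc([C:7]#[N+:8][CH-:6][C:5](C#N)=[CH2:4])c1>>N#Cc1cccc([C:7]2=[N:8][CH:6]=[C:5](C#N)[CH2:4]2)c1`: C7-C4 forms, the one new bond, joining the methylene end to the carbon that carries the aryl ring. C5-C4 drops to a single bond, C6-C5 rises to a double bond, and C7-N8 goes from triple to double. C6-N8 is drawn single on both sides, and nothing on the drawing breaks outright. The step drawn here, read from left to right, is a 1,5-electrocyclisation of a C-vinyl nitrile ylide.

Who sits where: C5 carries a cyano group, C7 carries the aryl ring with its second cyano group, and C4 is a plain methylene end. N8 has the formal plus charge and C6 the formal minus; both are neutral in the product, whose ring has five atoms.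

Open questions. How far has C7-C4 closed at the saddle point? Where do the other four bonds stand there? Do the two closing ends trade charge? How high is the climb, and where does the step end?

Bond orders are Wiberg bond orders in the IAO basis and charges are IAO charges, at B3LYP-D3(BJ)/def2-SVP. The optimised saddle point has a C7-C4 distance of 2.46 Å at the transition state, with a C7-C4 bond order of 0.32. The finished ring has a C7-C4 distance of 1.51 Å at the product end of the path. C7-C4 has covered 24% of the way to its product bond order at the transition state, and the transition state is early. The old vinyl unit carries a C5-C4 bond order of 1.51 at the transition state and a C6-C5 bond order of 1.26. On the nitrogen side, the calculation has a C7-N8 bond order of 1.87 and a C6-N8 bond order of 1.42.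

Now the closing ends. The aryl-side carbon shows a charge of -0.03 e on C7 at the reactant end of the path, then a charge of 0.04 e on C7 at the transition state. The methylene end shows a charge of -0.27 e on C4 at the reactant end of the path, then a charge of -0.30 e on C4 at the transition state.

On to the energy profile. The path has a single stage. What follows is electronic energy at ωB97M-V/def2-TZVP on geometries from B3LYP-D3(BJ)/def2-SVP in the gas phase, with each barrier counted from the reactant at its lowest located minimum, wherever nothing else is named. The climb comes out as an 8.7 kcal/mol barrier above the reactant at its lowest located minimum, in electronic energy at ωB97M-V/def2-TZVP//B3LYP-D3(BJ)/def2-SVP in the gas phase. The step ends at a -54.1 kcal/mol reaction energy between the reactant and the product, each at its lowest located minimum, in electronic energy at ωB97M-V/def2-TZVP//B3LYP-D3(BJ)/def2-SVP in the gas phase.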